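`COC(OC)/[C:6]([CH-:1][N+:3]#[C:2]C)=[N:5]\C`

Which bonds have to be made and broken among C1, C2, N3, N5 and C6 in `COC(OC)/[C:6]([CH-:1][N+:3]#[C:2]C)=[N:5]\C>>COC(OC)[c:6]1[cH:1][n:3][c:2](C)[n:5]1C`? As drawn, from left to right, this step is a ring closure of a C-imidoyl nitrile ylide to an imidazole.

What is made, and what is broken? One bond forms, C2-N5, and no bond breaks outright. Three bonds already present change their order. C1-C6 rises to a double bond. C6-N5 drops to a single bond. C2-N3 is a triple bond in the reactant and drops to a double bond in the ring as drawn.

What does the reactant carry at the nitrile end? In `COC(OC)/[C:6]([CH-:1][N+:3]#[C:2]C)=[N:5]\C`, C2 bears a methyl group and is triply bonded to N3. N3 has the formal positive charge. Its neighbour C1 bears one hydrogen and the formal negative charge, and C1 is joined to C6.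

What carries the imine end? C6 is double-bonded to N5 and bears a dimethoxymethyl group, a carbon with one hydrogen and two methoxy groups. N5 bears a methyl group.

How do the two ends meet? The atoms C2, N3, C1, C6 and N5 form an open chain with C2 and N5 at its ends, so joining these two closes a ring.

What is new in the product? `COC(OC)[c:6]1[cH:1][n:3][c:2](C)[n:5]1C` is a neutral imidazole, a five-membered ring with two nitrogens, and the two formal charges of the reactant are gone. The new C2-N5 bond gives N5 three single bonds, to C2, to C6 and to its methyl group. N3 is a ring nitrogen that bears no substituent, while C1 keeps its hydrogen, C2 its methyl group and C6 its dimethoxymethyl group.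

Gas phase, electronic energies, barriers from the reactant at its lowest located minimum; the geometries come from B3LYP-D3(BJ)/def2-SVP. This step's barrier is 1.4 kcal/mol at B3LYP-D3(BJ)/def2-SVP and 0.8 kcal/mol at ωB97M-V/def2-TZVP: it moves by -0.6 kcal/mol. In its class, 40 steps computed alike, the same change comes to -0.5 kcal/mol in the median and to between -0.9 kcal/mol and +1.0 kcal/mol in eight of ten: this step lies inside that span. The class's median move, -0.5 kcal/mol, is small: what counts on a next step of this class computed alike is the allowance: the barrier at B3LYP-D3(BJ)/def2-SVP with the median added came within 1.5 kcal/mol of the barrier at ωB97M-V/def2-TZVP in eight of ten or more of these steps. For this step the sum is 0.9 kcal/mol and the barrier at ωB97M-V/def2-TZVP 0.8 kcal/mol: 0.1 kcal/mol apart, within the allowance; without the median added the miss is 0.6 kcal/mol; this step is one of the 40 steps counted.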